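Given `[O-][N+:9]([O-])=[CH:6]c1cc(F)cc(F)c1.[CH2:7]=[O:4]>>O=[N+:9]([O-])[C@@H:6](c1cc(F)cc(F)c1)[CH2:7][O-:4]`, the forecaster thought of a carbanion at C6 adding to the carbonyl carbon C7. The step drawn here, read from left to right, is an addition of a nitronate to an aldehyde, the carbon-carbon step of the Henry reaction. Partner A is `[O-][N+:9]([O-])=[CH:6]c1cc(F)cc(F)c1`, which bears C6 and N9, and partner B is `[CH2:7]=[O:4]`, which bears O4 and C7.

What can be read from the drawing alone? In partner A, C6 carries one hydrogen and the ring with its two fluorine atoms, and a double bond joins it to N9. In partner B, C7 carries two hydrogens and a double bond to O4. One bond forms, C6-C7. C6-N9 drops to a single bond, C7-O4 drops to a single bond, and one bond from N9 to oxygen rises to a double bond. In the drawn product O4 bears the negative charge, N9 belongs to a nitro group and C6 has four different groups. That much is drawn; the rest has to be argued or computed.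

How hard should the step be? The forecaster reasoned that formaldehyde was the most reactive carbonyl partner available. It reasoned that charge was being relocated and not created. The two fluorine atoms should weaken the nucleophile and add to the cost. The forecaster expected the barrier to stay down on these points.

And what should the top of the climb look like? The forecaster argued that the step would give up the delocalization of the nitronate and end in a localized alkoxide. That would keep the step from being strongly downhill and would hold the transition state back from an extreme. The forecaster assumed that additions to formaldehyde had long forming bonds. It concluded that C6-C7 would still be long at the transition state, with C7-O4 stretched a little and the nitro group still like a nitronate. The forecaster judged that the transition state would be early and not central.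

Each of those claims needs its own check, starting from the geometry. To judge a length one needs a reference on the same path. The reference is a C6-C7 distance of 1.62 Å at the product end of the path. What length does the new bond have where the energy peaks? The optimised structure has a C6-C7 distance of 1.90 Å at the transition state, and the forecast of 2.15 Å for C6-C7 is 0.25 Å longer than the calculated value.

A length is one measure; the next one needs a definition. Charges are IAO charges and bond orders are Wiberg bond orders in the IAO basis, at B3LYP-D3(BJ)/ma-def2-SVP (with p functions on hydrogen). How far, on that scale, has each changing bond moved? The calculation reports C6-C7 with a bond order of 0.53 at the transition state, C6-N9 with a bond order of 1.08 and C7-O4 with a bond order of 1.44. C6-C7 stands at 60% of its change in bond order. Where on the path, then, does the saddle point stand? The blind forecast that the transition state would be early does not hold: the transition state is late.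

Two atoms remain to be checked, the carbons that meet. The calculation sets C6 with a charge of -0.20 e at the reactant end of the path beside C7 with a charge of 0.16 e. The same two atoms then stand as C6 with a charge of -0.14 e at the transition state and C7 with a charge of 0.08 e.

What remains is the price of the climb, and a price needs its terms defined. What follows is electronic energy at ωB97M-V/def2-TZVP on geometries from B3LYP-D3(BJ)/ma-def2-SVP (with p functions on hydrogen) in a conductor-like polarizable continuum model of dimethyl sulfoxide wherever nothing else is named, with each barrier counted from the separated molecules; the geometries were optimised in that medium too. What does it take to bring each molecule into its saddle-point shape? The electronic distortion energy of partner A at B3LYP-D3(BJ)/ma-def2-SVP (with p functions on hydrogen) in a conductor-like polarizable continuum model of dimethyl sulfoxide, 8.6 kcal/mol, is smaller than that of partner B, 12.8 kcal/mol. What do the two distorted partners offer in return? The calculation has an electronic interaction energy of -19.6 kcal/mol between the two distorted partners at the transition state at B3LYP-D3(BJ)/ma-def2-SVP (with p functions on hydrogen) in a conductor-like polarizable continuum model of dimethyl sulfoxide. And how does the end of the path compare with its start? The step comes out with a reaction energy of -1.9 kcal/mol in electronic energy between the separate, relaxed molecules of the two sides at ωB97M-V/def2-TZVP//B3LYP-D3(BJ)/ma-def2-SVP (with p functions on hydrogen) in a conductor-like polarizable continuum model of dimethyl sulfoxide. How high, finally, is the saddle point? With the saddle point and the minima on both sides kept as optimised at B3LYP-D3(BJ)/ma-def2-SVP (with p functions on hydrogen), the barrier in electronic energy above the separated molecules in a conductor-like polarizable continuum model of dimethyl sulfoxide comes to 2.9 kcal/mol at B3LYP-D3(BJ)/def2-TZVP, 3.2 kcal/mol at M06-2X/def2-TZVP and 2.6 kcal/mol at ωB97M-V/def2-TZVP. The blind forecast of 9.0 kcal/mol for the barrier in electronic energy above the separated molecules at ωB97M-V/def2-TZVP//B3LYP-D3(BJ)/ma-def2-SVP (with p functions on hydrogen) in a conductor-like polarizable continuum model of dimethyl sulfoxide lies 6.4 kcal/mol over the calculated value.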